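How high is the barrier of `C[C@H:4](c1ncco1)[OH:9].C1CC[C:2](=[O:5])C1>>C[C:4](c1ncco1)=[O:9].C1CC[CH:2]([OH:5])C1`, and how much of that number depends on the calculation behind it?

Two bonds have to be made, H4-C2 and H9-O5, and two have to be broken, H4-C4 and O9-H9. The step drawn here, read from left to right, is an uncatalysed transfer of two hydrogens from an alcohol to a carbonyl group.

Start with the alcohol, `C[C@@H:4]([OH:9])c1ncco1`. Its carbinol carbon C4 carries four different groups: a methyl group, the hydroxyl oxygen O9, the hydrogen H4 and a carbon of a five-membered ring. That ring holds one nitrogen and one oxygen, and the carbon joined to C4 stands between those two ring atoms. C4 is a stereocentre as drawn. O9 is bonded to C4 and to H9, so the two hydrogens that leave this molecule sit on neighbouring atoms, one on C4 and one on O9. None of the ring atoms bears a label, and the ring appears unchanged on both sides of the arrow.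

Now the partner, `[O:5]=[C:2]1CCCC1`, a ketone. Its carbonyl carbon C2 is a member of a five-membered ring of carbons, flanked by two methylene groups, and it is doubly bonded to O5. C2 carries no hydrogen and O5 carries none. H4 leaves C4 for C2, a hydrogen passing from carbon to carbon, and H9 leaves O9 for O5, a hydrogen passing from oxygen to oxygen. C4-O9 rises to a double bond, and C2-O5 drops to a single bond.

One product is `C[C:4](=[O:9])c1ncco1`, a ketone in which C4 bears the methyl group, the ring carbon and O9 as a carbonyl oxygen, its stereocentre gone. The other is `[OH:5][CH:2]1CCCC1`, in which C2 bears the new hydrogen (the former H4) and O5 is a hydroxyl oxygen bearing the former H9.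

Gas phase, electronic energies, barriers from the separated molecules; the geometries come from B3LYP-D3(BJ)/def2-SVP. 30.9 kcal/mol at M06-2X/def2-TZVP, 31.6 kcal/mol at ωB97M-V/def2-TZVP: this step's barrier moves by +0.7 kcal/mol between the two. Its class, 92 steps computed alike, has a median of +1.3 kcal/mol for that change, with eight of ten from +0.9 kcal/mol to +1.6 kcal/mol: this step lies under the lower end of that span. Add the class's median to a barrier at M06-2X/def2-TZVP: in eight of ten or more of these steps the sum lay within 0.4 kcal/mol of the barrier at ωB97M-V/def2-TZVP; on a next step of the class allow for as much. For this step the sum is 32.2 kcal/mol and the barrier at ωB97M-V/def2-TZVP 31.6 kcal/mol: 0.6 kcal/mol apart, outside the allowance; without the median added the miss is 0.7 kcal/mol; this step is itself among the 92 steps counted.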